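The labels in `Br[C:5]#[N+:2][O-:3].CCN(C)[C:6]#[N:8]>>CCN(C)[c:6]1[o:3][n:2][c:5](Br)[n:8]1` name the bonds that have to be made and broken. The step drawn here, read from left to right, is a 1,3-dipolar cycloaddition of a nitrile oxide to a nitrile. The left-hand side holds two molecules. The nitrile oxide is a chain of four atoms: a bromine atom sits on C5, C5 is joined by a triple bond to N2, and N2 is joined by a single bond to O3. As drawn, N2 carries a formal positive charge and O3 a formal negative charge. The nitrile partner is a cyanamide: C6 is joined by a triple bond to N8, and the other substituent on C6 is an amino nitrogen that bears one ethyl group and one methyl group. N8 is a terminal atom with no substituent of its own.

Two new bonds form between the molecules. C5-N8 joins the bromine-bearing carbon of the nitrile oxide to the nitrile nitrogen, and O3-C6 joins the oxygen of the nitrile oxide to the carbon that carries the amino group. No bond breaks in the drawing. C5-N2 drops to a double bond, and N8-C6 drops to a double bond. N2-O3 is drawn as a single bond on both sides of the arrow.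

The product is one neutral molecule, an oxadiazole, with a ring of five atoms that reads C6, O3, N2, C5, N8 in turn. The formal charges on N2 and O3 no longer appear in the drawing. C5 keeps its bromine atom, and C6 keeps its amino group with the ethyl and methyl groups. The ring atoms O3, N2 and N8 carry no substituent. Each new bond therefore joins a substituted carbon to an unsubstituted ring atom: C5 to N8, and C6 to O3. At the saddle point the reacting atoms C5, N2, O3, C6 and N8 form a ring of five atoms. How far have C5-N8 and O3-C6 come at that point of the path, and where does this step stand among its like?

Energies are electronic, at B3LYP-D3(BJ)/def2-SVP in the gas phase, counted from the complex of the two partners; how far a bond has come means the share made of its change in Wiberg bond order between the path's two ends. 15.6 kcal/mol up to the saddle point, -62.0 kcal/mol from end to end of the path. The saddle point in numbers: C5-N8 2.04 Å (bond order 0.29) and O3-C6 2.45 Å (bond order 0.15). At the saddle point the two forming bonds have come 18% of their way on the mean; its class, 59 steps computed alike, has a median of 21%, with eight of ten from 19% to 23%: this step lies at the lower edge of that span, within a point of its end. Up to a reaction energy of -52.5 kcal/mol, their median, these steps make up the more downhill half, with saddle points at a median of 20%; the other half at 22%: in this class the bonds have come less far at the saddle points of the more downhill steps; this step is of the more downhill half. The 154 classes computed alike, cut in three by their median reaction energies: in the most downhill third (-108.0 kcal/mol to -35.0 kcal/mol) the classes' saddle points lie at a median of 26%, in the middle third at 39%, in the third at the uphill end (-10.0 kcal/mol to +38.3 kcal/mol) at 51%; this step's class, at -52.5 kcal/mol, is of the first third; for related steps textbooks know this direction, the more downhill the earlier the saddle point, as the Hammond postulate. On a next step of this step's class allow for 2 points to either side of the class's median: eight of ten or more of its steps lie within that; less far the more downhill that next step is.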